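On seeing `CC(=O)N[C:5](CCC/[CH:1]=[CH:4]/[CH:7]=[CH2:8])=[CH2:3]>>CC(=O)N[C@@:5]12CCC[C@H:1]1[CH:4]=[CH:7][CH2:8][CH2:3]2`, the forecaster reasoned that the four carbons C1, C4, C7 and C8 would serve as the diene and that the double bond between C5 and C3 would serve as the dienophile.

The step drawn here, read from left to right, is an intramolecular Diels-Alder reaction.

The drawn reactant is an open chain. C5 carries the acetamide nitrogen and the terminal methylene C3, and three methylene groups link C5 to C1, one end of the diene. C8, a terminal methylene, is the other end. Two bonds form, C8-C3 and C1-C5. In the same step C7-C4 rises to a double bond, while C8-C7, C4-C1 and C3-C5 each drop to a single bond. The product as drawn holds a five-membered ring fused to a six-membered ring, and that six-membered ring keeps one double bond. The path discussed here is the trans one.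

Three questions stand open at this point: how high the barrier is, how long the two new bonds are at the transition state, and where that transition state lies between the two ends of the path.

The forecaster reasoned that the nitrogen would make the dienophile electron-rich. It judged that the diene had no activating group and that the electronic pairing would be weak. It expected a barrier like that of an unactivated cycloaddition, lowered somewhat by the tether already in place. The trans arrangement should add some cost at the ring fusion.

For the lengths, the forecaster reasoned that the nitrogen on C5 would push electron density onto C3. It concluded that C3 would be the nucleophilic carbon and that its bond to C8 would be the shorter one. It expected C1-C5 to remain long because that contact joins a carbon becoming quaternary to a diene terminus that already bears the tether. The forecaster judged this contact to be less driven electronically. It expected an early transition state because the reaction should be well downhill and both bonds should still stand far from their final lengths.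

How high is the barrier in the calculation? Unless something else is named, an energy here is an electronic energy at ωB97X-D/def2-TZVP on geometries from B3LYP-D3(BJ)/def2-SVP in the gas phase, and a barrier is counted from the minimum at the reactant end of the path. The open-chain reactant faces a 29.8 kcal/mol barrier in electronic energy above the minimum at the reactant end of the path at ωB97X-D/def2-TZVP//B3LYP-D3(BJ)/def2-SVP in the gas phase. The blind forecast of 27.0 kcal/mol for the barrier in electronic energy above the minimum at the reactant end of the path at ωB97X-D/def2-TZVP//B3LYP-D3(BJ)/def2-SVP in the gas phase lies 2.8 kcal/mol under the calculated value.

For the step as a whole, the computed result is a reaction energy of -34.1 kcal/mol in electronic energy between the minima at the two ends of the path at ωB97X-D/def2-TZVP//B3LYP-D3(BJ)/def2-SVP in the gas phase.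

What of the saddle point itself? Along the path the bonds change in one stage. The optimised structure has C8-C3 at 2.08 Å at the transition state. The forecast of 2.12 Å for C8-C3 is 0.04 Å longer than the calculated value and counts as a hit. The other new bond appears as C1-C5 at 2.38 Å. The forecast of 2.50 Å for C1-C5 is 0.12 Å longer than the calculated value and counts as a hit. The path closes with C8-C3 at 1.54 Å at the product end of the path and C1-C5 at 1.54 Å.

The remaining question concerns the position of the saddle point between the two ends of the path, and for that the bond orders are the measure. Charges are IAO charges and bond orders are Wiberg bond orders in the IAO basis, at B3LYP-D3(BJ)/def2-SVP. In the diene chain the calculation finds a bond order of 1.39 for C7-C4 at the transition state, a bond order of 1.43 for C8-C7 and a bond order of 1.50 for C4-C1. The double bond of the dienophile carries a bond order of 1.40 for C3-C5. The two new bonds carry a bond order of 0.49 for C8-C3 and a bond order of 0.27 for C1-C5. C8-C3 has made 49% of its change in bond order, and C1-C5 has made 28% of its change in bond order. On average the two forming bonds stand at 38% of their change in bond order. The blind forecast that the transition state would be early holds: the transition state is early.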